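I read the groups off the drawing: `C/[N:4]=[N+:3](\C)[N-:2]c1c(F)c(F)c(F)c(F)c1F.Cl[C:5]#[CH:1]>>C[N:4]1[N:3](C)[N:2](c2c(F)c(F)c(F)c(F)c2F)[C:5](Cl)=[CH:1]1`. N2 carries a pentafluorophenyl ring. N3 and N4 each carry a methyl group. On the alkyne, C5 carries the chlorine and C1 keeps its hydrogen. That tells me what to track. Two bonds form, N4-C1 and N2-C5. N4-N3 drops to a single bond. The triple bond C1-C5 is drawn double in the product. The new ring holds five atoms: N4, N3, N2, C5 and C1. The step drawn here, read from left to right, is a 1,3-dipolar cycloaddition of an azimine to an alkyne.

What would one expect from these structures alone? The forecaster reasoned that an azimine would be a somewhat reluctant dipole. It reasoned that the nitrogen framework would hold its charge separation well. The forecaster thought the pentafluorophenyl ring would lower the highest occupied orbital of the dipole and weaken the normal-demand interaction. A small alkyne should pull the other way. The forecaster expected the barrier to come from weighing these against each other. For the whole step, the forecaster reasoned that two new carbon-nitrogen sigma bonds would replace a carbon-carbon pi bond and the delocalized pi system of the dipole. It reasoned that relief of the charge separation should make the step strongly exothermic. The forecaster argued that an alkyne should gain more than an alkene would, since the ring should keep a conjugated double bond. It thought that three contiguous nitrogens and their lone-pair repulsions would temper that gain.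

I fix the terms before any number: energies are given in electronic energy at ωB97M-V/def2-TZVP//B3LYP-D3(BJ)/def2-SVP in the gas phase, unless something else is named, and a barrier is counted from the separated molecules. How high is the saddle point? The calculation arrives at a barrier of 19.3 kcal/mol in electronic energy above the separated molecules at ωB97M-V/def2-TZVP//B3LYP-D3(BJ)/def2-SVP in the gas phase. The blind forecast of 18.0 kcal/mol for the barrier in electronic energy above the separated molecules at ωB97M-V/def2-TZVP//B3LYP-D3(BJ)/def2-SVP in the gas phase was 1.3 kcal/mol too low, which counts as a hit.

Now the starting point. The two molecules also meet in a complex at the reactant end of the path, and I treat that as a zero of its own. From there I read a barrier of 24.2 kcal/mol in electronic energy above the complex of the two partners at ωB97M-V/def2-TZVP//B3LYP-D3(BJ)/def2-SVP in the gas phase. How far apart do the two zeros lie on the method of the geometry? Counted from the complex of the two partners the barrier in electronic energy at B3LYP-D3(BJ)/def2-SVP in the gas phase is 6.8 kcal/mol higher than counted from the separated molecules. One caution: in a basis of this size each partner borrows the other's basis functions once the two are close, which lowers the complex and the transition state by a few kcal/mol against the separated molecules (basis-set superposition).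

Then the method. I keep the structures and swap only the energy evaluation. Keeping the structures of the saddle point and of the minima on both sides as B3LYP-D3(BJ)/def2-SVP gave them, the barrier in electronic energy above the separated molecules in the gas phase is 12.5 kcal/mol at B3LYP-D3(BJ)/def2-SVP, 11.6 kcal/mol at B3LYP-D3(BJ)/6-31G(d), 19.9 kcal/mol at M06-2X/def2-TZVP, 16.5 kcal/mol at PBE0-D3(BJ)/def2-TZVP and 19.3 kcal/mol at ωB97M-V/def2-TZVP. I take the shifts one by one, each against the method of the geometry. I start with the basis set alone: in electronic energy in the gas phase, the change from B3LYP-D3(BJ)/def2-SVP to B3LYP-D3(BJ)/6-31G(d)//B3LYP-D3(BJ)/def2-SVP moves the barrier, counted from the separated molecules, by 0.9 kcal/mol, which counts as about the same. Then I change functional and basis set: in electronic energy in the gas phase, the change from B3LYP-D3(BJ)/def2-SVP to M06-2X/def2-TZVP//B3LYP-D3(BJ)/def2-SVP raises the barrier, counted from the separated molecules, by 7.4 kcal/mol. One more such change: in electronic energy in the gas phase, the change from B3LYP-D3(BJ)/def2-SVP to PBE0-D3(BJ)/def2-TZVP//B3LYP-D3(BJ)/def2-SVP raises the barrier, counted from the separated molecules, by 4.0 kcal/mol.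

Where does the step lead? The calculation reports a reaction energy in electronic energy between the separate, relaxed molecules of the two sides at ωB97M-V/def2-TZVP//B3LYP-D3(BJ)/def2-SVP in the gas phase that comes to -58.0 kcal/mol. The blind forecast of -45.0 kcal/mol for the reaction energy in electronic energy between the separate, relaxed molecules of the two sides at ωB97M-V/def2-TZVP//B3LYP-D3(BJ)/def2-SVP in the gas phase was 13.0 kcal/mol too high. The path has a reaction energy in electronic energy between the minima at the two ends of the path at ωB97M-V/def2-TZVP//B3LYP-D3(BJ)/def2-SVP in the gas phase that comes to -53.1 kcal/mol. The same path carries a reaction energy in electronic energy between the minima at the two ends of the path at B3LYP-D3(BJ)/def2-SVP in the gas phase that comes to -52.2 kcal/mol.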